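Look at the two molecules as drawn, `CC[C:3]#[N+:1][CH2-:7]` and `CO/[CH:8]=[CH:2]/C`. Take the nitrogen-containing molecule: an ethyl group sits on C3, C3 is bonded to N1, and N1 carries the methylene end C7. What sits on C7? Two hydrogens and no other group. Now take the oxygen-containing molecule: a methoxy group sits on C8, a methyl group sits on C2, and C8 and C2 share the double bond. So each reacting carbon of that double bond has its own group, and the two ends of the other molecule differ as well.

What must happen to them? C3 and C7 each have to bond to one carbon of the double bond, and you can pair them in two ways. One way is drawn here: `CC[C:3]#[N+:1][CH2-:7].CO/[CH:8]=[CH:2]/C>>CC[C:3]1=[N:1][CH2:7][C@H:8](OC)[C@H:2]1C`. In it, C3-C2 forms and C7-C8 forms. The methoxy-bearing C8 ends up joined to the unsubstituted carbon C7, and this is the methoxy-bearing carbon at unsubstituted carbon path. The other way is drawn here: `CC[C:3]#[N+:1][CH2-:7].CO/[CH:8]=[CH:2]/C>>CC[C:3]1=[N:1][CH2:7][C@@H:2](C)[C@@H:8]1OC`. In it, C3-C8 forms and C7-C2 forms. Now C8 ends up joined to C3, the carbon with the ethyl group, and this is the methoxy-bearing carbon at substituted carbon path. On both paths, C2-C8 drops to a single bond and C3-N1 drops from a triple to a double bond. Each product drawn holds a five-membered ring with one nitrogen in it.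

Which pairing would you bet on from the structures alone? The forecaster reasoned that the oxygen lone pair would push electron density onto C2. The forecaster thought that C2 would be the nucleophilic carbon and C8 the electrophilic one. The forecaster reasoned that the nitrogen-containing molecule would act as the electron acceptor, with its large orbital coefficient on C3. Large should meet large, pairing C2 with C3 and C8 with C7. The opposite pairing would run against the natural polarization of both molecules. The forecaster expected that the methoxy-bearing carbon at unsubstituted carbon path would have the lower barrier.

Energies are given in electronic energy at ωB97M-V/def2-TZVP//B3LYP-D3(BJ)/def2-SVP in the gas phase and a barrier is counted from the separated molecules, unless something else is named. The blind forecast that the methoxy-bearing carbon at unsubstituted carbon path would have the lower barrier does not hold: the barrier in electronic energy above the separated molecules at ωB97M-V/def2-TZVP//B3LYP-D3(BJ)/def2-SVP in the gas phase on the methoxy-bearing carbon at unsubstituted carbon path, 11.9 kcal/mol, and that on the methoxy-bearing carbon at substituted carbon path, 11.1 kcal/mol, are about the same.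

What do the two saddle points look like? The charges are IAO charges and the bond orders are of Wiberg's kind, in the IAO basis, at B3LYP-D3(BJ)/def2-SVP. Begin with the geometry, where the calculation finds 2.37 Å for C3-C2 and 2.45 Å for C7-C8 at the transition state of the methoxy-bearing carbon at unsubstituted carbon path. At the transition state of the methoxy-bearing carbon at unsubstituted carbon path, C7-C8 and C3-C2 are about equally far along. Now turn to the other pairing, where the optimised structure has 2.35 Å for C3-C8 and 2.49 Å for C7-C2 at the transition state of the methoxy-bearing carbon at substituted carbon path. At the transition state of the methoxy-bearing carbon at substituted carbon path, C3-C8 and C7-C2 are about equally far along. And where do these structures stand along the way from molecules to ring? The transition state is early in both paths.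

What about the charges on the reacting atoms? Start with the two atoms of the nitrogen-containing molecule: the two paths are about the same in the charge on C3 and the charge on C7, all at the transition state. Next come the two carbons of the double bond, and you should read them pairing by pairing. The calculation places -0.20 e on C2 at the transition state of the methoxy-bearing carbon at unsubstituted carbon path and 0.02 e on C8. Across the fork, the computed saddle point carries -0.23 e on C2 at the transition state of the methoxy-bearing carbon at substituted carbon path and 0.04 e on C8.

Now put the two barriers side by side. How far apart are they? The barrier in electronic energy above the separated molecules at ωB97M-V/def2-TZVP//B3LYP-D3(BJ)/def2-SVP in the gas phase of the methoxy-bearing carbon at substituted carbon path and that of the methoxy-bearing carbon at unsubstituted carbon path lie 0.8 kcal/mol apart, which counts as about the same. The methoxy-bearing carbon at substituted carbon path and the methoxy-bearing carbon at unsubstituted carbon path lie too close to name a winner.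

What about the two rings once they are made? The reaction energy in electronic energy between the separate, relaxed molecules of the two sides at ωB97M-V/def2-TZVP//B3LYP-D3(BJ)/def2-SVP in the gas phase on the methoxy-bearing carbon at unsubstituted carbon path, -74.7 kcal/mol, and that on the methoxy-bearing carbon at substituted carbon path, -74.0 kcal/mol, are about the same.

And what do you see at the level used for the geometries? The barrier in electronic energy above the separated molecules at B3LYP-D3(BJ)/def2-SVP in the gas phase on the methoxy-bearing carbon at unsubstituted carbon path, 8.9 kcal/mol, and that on the methoxy-bearing carbon at substituted carbon path, 8.2 kcal/mol, are about the same.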